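`C[CH3:7].[H]/[N:9]=[N+:8](/C(=C)C)[C-:5]=C`

The bonds that have to be made are C7-C5 and N9-H7, and the bond that has to be broken is C7-H7, in the step `C[CH3:7].[H]/[N:9]=[N+:8](/C(=C)C)[C-:5]=C>>C=C(C)[N:8]([C:5](=C)[CH2:7]C)[NH2:9]`. The steps of one class all share one pattern of changing bonds between the same elements; in this step a carbon-carbon bond forms, a hydrogen-nitrogen bond forms, a carbon-hydrogen bond breaks and a nitrogen-nitrogen double bond becomes a single bond; the members are steps that start from two molecules, taken from a public data set and computed anew. The sorting looks at the changing bonds and at which of them share an atom, at nothing beyond in the molecules; the members hold up to 9 non-hydrogen atoms. One molecule is ethane, `C[CH3:7]`, and its reacting carbon C7 is a methyl carbon that bears H7 and two further hydrogens and is bonded to the other methyl carbon. The second molecule, `[H]/[N:9]=[N+:8](\[C-:5]=C)C(=C)C`, is neutral overall and is drawn with two formal charges on neighbouring atoms: a positive charge on N8 and a negative charge on C5. N8 bears three groups: N9 through a double bond, C5 through a single bond, and an isopropenyl group through its central carbon. N9 carries one hydrogen besides its double bond to N8. C5 carries no hydrogen; its other bond is a double bond to a terminal methylene carbon. Each new bond joins an atom of ethane to an atom of the second molecule: C7 to C5, and H7 to N9. N8-N9 drops to a single bond. What is new in the product, `C=C(C)[N:8]([NH2:9])[C:5](=C)[CH2:7]C`, is an ethyl group on C5, attached through C7, and an amino group at N9, which now bears the former H7 beside its original hydrogen; N8 and C5 carry no formal charge. Measured from the separated molecules, the two barriers share one level, B3LYP-D3(BJ)/def2-SVP, which also gave geometries and harmonic frequencies; each gas counts as ideal, 1 atm, 298.15 K; in this class two molecules meet at the saddle point. Zero-point energy, thermal enthalpy and entropy all change on the way up; the first two changes, and minus the temperature times the third, make the electronic barrier a free energy of activation. This step's barrier is 24.7 kcal/mol in electronic energy and 35.1 kcal/mol in free energy: a correction of +10.4 kcal/mol. The entropy term alone comes to +12.2 kcal/mol: at the saddle point two molecules move as one unit, and free motion has turned into vibration. +9.2 kcal/mol is the median correction over 36 of the class's steps, and +8.4 kcal/mol to +10.7 kcal/mol holds four in five of them; the step told here lies inside that range. For a further step of the class: its electronic barrier plus 9.2 kcal/mol, margin 1.5 kcal/mol: enough in at least four of five counted steps. Here: 24.7 kcal/mol plus 9.2 kcal/mol makes 33.9 kcal/mol, against 35.1 kcal/mol computed: 1.2 kcal/mol apart, inside the margin.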